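In `N#C[C:2]1=[C:4](Oc2ccccc2)[C@@H:7]2O[C@H:1]1[CH:3]=[CH:8]2>>N#C[c:2]1[c:4](Oc2ccccc2)[cH:7]o[cH:1]1.[CH:8]#[CH:3]`, what happens to the bonds C7-C8 and C1-C3, which bonds change in response, and which molecules stand on each side?

The step drawn here, read from left to right, is a retro-Diels-Alder loss of an alkyne from a 7-oxanorbornadiene to a furan.

C7-C8 and C1-C3 break. The left side is a single bicyclic molecule, `N#C[C:2]1=[C:4](Oc2ccccc2)[C@@H:7]2O[C@H:1]1[CH:3]=[CH:8]2`. Its carbon ring runs through C1, C2, C4, C7, C8 and C3, and an oxygen bridge spans this ring between C1 and C7. The bridge divides the carbon ring into two rings of five atoms each, and these share the oxygen atom. C2-C4 and C3-C8 are the two carbon-carbon double bonds of the ring. C1 and C7 are the bridgehead carbons, each bonded to the bridge oxygen and carrying one hydrogen. C2 carries the cyano group, C4 carries the phenoxy group, and C3 and C8 carry one hydrogen each.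

The right side is two separate molecules. The first, `N#C[c:2]1[c:4](Oc2ccccc2)[cH:7]o[cH:1]1`, is a furan whose ring consists of the bridge oxygen, C1, C2, C4 and C7. The second, `[CH:8]#[CH:3]`, is ethyne, made up of C3, C8 and their hydrogens. No bond on the right joins two atoms that stand unbonded on the left. C3-C8 rises to a triple bond. In the furan, drawn with its two double bonds, C7-C4 rises to a double bond and C2-C1 rises to a double bond, while C4-C2 drops to a single bond.

By reaction energy is meant the difference between the separate, relaxed molecules of the two sides; one set of geometries, optimised at B3LYP-D3(BJ)/def2-SVP, serves both levels; electronic energies in the gas phase are used throughout. For this step the calculation gives a reaction energy of 19.9 kcal/mol at M06-2X/def2-TZVP and of 24.0 kcal/mol at ωB97M-V/def2-TZVP, a shift of +4.1 kcal/mol. Within the class, over 242 counted steps, the shift has a median of +4.5 kcal/mol, eight of ten from +3.7 kcal/mol to +5.5 kcal/mol; this step, one of those counted, lies inside that span. For a further step of this class, the class's rule gives its reaction energy at ωB97M-V/def2-TZVP as the one at M06-2X/def2-TZVP plus 4.5 kcal/mol, with a margin of 1.0 kcal/mol (how far the span above reaches from its median); such a margin covers the move from one level to the other and says nothing of the error left at the second. This step by the rule: 19.9 kcal/mol plus 4.5 kcal/mol comes to 24.4 kcal/mol; at ωB97M-V/def2-TZVP the calculation gives 24.0 kcal/mol, a gap of 0.4 kcal/mol, inside the margin.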